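The bonds to be made and broken in `COc1ccc([Se@:4](=[O:6])[C@H:1](C)[CH3:5])cc1>>COc1ccc([Se:4][OH:6])cc1.C[CH:1]=[CH2:5]` are three: H5-O6 forms, H5-C5 breaks and C1-Se4 breaks. Take the left side first. The reactant `COc1ccc([Se@](=O)C(C)C)cc1` has a benzene ring with a methoxy group at one ring position and Se4 at the opposite one. Se4 carries three groups: that ring, the doubly bonded O6 and C1. C1 is a carbon holding one hydrogen and two methyl groups; C5 is one of those methyl carbons, and H5 is one of its hydrogens. On the right stand two molecules. In `COc1ccc([Se:4][OH:6])cc1` Se4 keeps the ring and O6, which is now singly bonded to it, and O6 carries the former H5. In `[CH2:5]=[CH:1]C` C1 and C5 are joined by a double bond, and the chain of three carbon atoms is intact. So H5 has to pass from C5 to O6, and C1 has to part from Se4. The ring and the methoxy group stand alike on both sides. As drawn, from left to right, this step is a selenoxide syn elimination.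

Throughout, the level is B3LYP-D3(BJ)/def2-SVP in the gas phase and the energies are given in electronic energy, unless something else is named; a barrier is counted from the minimum at the reactant end of the path. For the bonds, the bond orders are of Wiberg's kind, in the IAO basis.

The atoms to watch along the path are H5 with its partners C5 and O6, and C1 with its partner Se4. 27% into the stretch of the path in which the bonds change, the electronic energy at B3LYP-D3(BJ)/def2-SVP in the gas phase stands at 10.4 kcal/mol above the minimum at the reactant end of the path; H5-O6 is 1.79 Å long (bond order 0.10), H5-C5 is 1.12 Å long (0.84), C1-Se4 is 2.35 Å long (0.66).

Where along the path does the transition state lie? The transition state lies at 54% of the stretch of the path in which the bonds change. And how high does it stand? The calculation gives a barrier of 18.1 kcal/mol in electronic energy above the minimum at the reactant end of the path at B3LYP-D3(BJ)/def2-SVP in the gas phase. Beside it stands a barrier of 26.4 kcal/mol in electronic energy above the minimum at the reactant end of the path at ωB97M-V/def2-TZVP//B3LYP-D3(BJ)/def2-SVP in the gas phase.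

How far have the three bonds come at that saddle point, judged by bond order? The three forming and breaking bonds have made 48% of their change in bond order at the transition state, on average: by that measure (under 40% early, over 60% late) it is central; where it lies on the way, in per cent of the stretch, is another measure. Do H5-C5 and H5-O6 change one after the other, or as a pair? Along the path H5-C5 and H5-O6 change together. How do those two stand against each other at the saddle point? At the transition state, H5-C5 and H5-O6 are about equally far along. And how do H5-C5 and C1-Se4 stand against each other there? At the transition state, C1-Se4 and H5-C5 are about equally far along. Where does each bond pass the midpoint of its change? H5-O6 reaches half of its change at 55% of the stretch of the path in which the bonds change; H5-C5 reaches half of its change at 55% of that stretch; C1-Se4 reaches half of its change at 54% of that stretch.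

Attention returns to H5, C5 and O6, and to C1 and Se4, on the product side of the transition state. 76% into the stretch of the path in which the bonds change, the electronic energy at B3LYP-D3(BJ)/def2-SVP in the gas phase stands at 7.3 kcal/mol above the minimum at the reactant end of the path; H5-O6 is 1.00 Å long (bond order 0.75), H5-C5 is 1.76 Å long (0.11), C1-Se4 is 2.68 Å long (0.14). The point at 76% of that stretch is not the path's end: its energy stands 10.4 kcal/mol above the minimum at the product end of the path. The calculation finds a reaction energy in electronic energy between the minima at the two ends of the path at B3LYP-D3(BJ)/def2-SVP in the gas phase that comes to -3.1 kcal/mol.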